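Student: When a chemist quotes "the barrier" for this reaction, what exactly is that number?

Tutor: Let us begin with the reaction as drawn: `CC(=O)O/[CH:9]=[CH:2]/[C:7](C)=[CH2:4].C/[CH:8]=[CH:1]\C=O>>CC(=O)O[C@@H:9]1[CH:2]=[C:7](C)[CH2:4][C@@H:8](C)[C@H:1]1C=O`. In the first molecule, C9 carries the acetoxy group through its oxygen, C2 carries a hydrogen, C7 carries a methyl group, and C4 is a methylene end. In the second molecule, C8 carries a methyl group and C1 carries the formyl group. As drawn, from left to right, this step is a Diels-Alder reaction.

Reading the drawing, two bonds form: C4-C8 and C9-C1. C2-C9 drops to a single bond, C4-C7 drops to a single bond, and C8-C1 drops to a single bond, while C7-C2 rises to a double bond. The product holds a six-membered ring, running through C9, C2, C7, C4, C8 and C1. The transition state on this path is exo, with the formyl group s-cis to the C8-C1 double bond.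

Your question now splits into parts. How high does this saddle point stand above the two separated molecules? How does that height change when the same geometries are taken to other levels of theory? And where does the step end?

Any number needs its convention stated beside it. The setting, unless another is named: electronic energy, ωB97M-V/def2-TZVP//B3LYP-D3(BJ)/def2-SVP, the gas phase, with a barrier measured from the separated molecules.

Quoted that way, the calculation finds a barrier that comes to 21.2 kcal/mol in electronic energy above the separated molecules at ωB97M-V/def2-TZVP//B3LYP-D3(BJ)/def2-SVP in the gas phase.

Now keep the structures and change the energy method alone. With the saddle point and the minima on both sides kept as optimised at B3LYP-D3(BJ)/def2-SVP, the barrier in electronic energy above the separated molecules in the gas phase comes to 14.2 kcal/mol at B3LYP-D3(BJ)/def2-SVP, 18.4 kcal/mol at M06-2X/6-311+G(d,p), 15.5 kcal/mol at PBE0-D3(BJ)/def2-TZVP and 21.2 kcal/mol at ωB97M-V/def2-TZVP.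

Each of these can be set beside the value from the method that produced the geometries. Set against B3LYP-D3(BJ)/def2-SVP, M06-2X/6-311+G(d,p)//B3LYP-D3(BJ)/def2-SVP raises the barrier, counted from the separated molecules, by 4.2 kcal/mol; both barriers are in electronic energy in the gas phase. The next comparison is built the same way. Set against B3LYP-D3(BJ)/def2-SVP, PBE0-D3(BJ)/def2-TZVP//B3LYP-D3(BJ)/def2-SVP raises the barrier, counted from the separated molecules, by 1.3 kcal/mol; both barriers are in electronic energy in the gas phase.

That leaves the end of the path. The step has a reaction energy of -37.2 kcal/mol in electronic energy between the minima at the two ends of the path at B3LYP-D3(BJ)/def2-SVP in the gas phase. It also has a reaction energy of -41.9 kcal/mol in electronic energy between the minima at the two ends of the path at ωB97M-V/def2-TZVP//B3LYP-D3(BJ)/def2-SVP in the gas phase.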